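Two bonds have to be made in `N/[CH:1]=[CH:5]\[CH:2](N)[NH2:7]>>N[CH:1]1[CH:5]([NH2:7])[CH:2]1N`, C2-C1 and N7-C5, and one, C2-N7, has to be broken, and C5-C1 drops to a single bond. A carbon-carbon bond forms, a carbon-nitrogen bond forms, a carbon-nitrogen bond breaks and a carbon-carbon double bond becomes a single bond: this pattern the step shares with the other members of its class, steps that start from one molecule, all from two public data sets, all recomputed alike. Of a structure only the changing bonds, and which of them have an atom in common, decide on membership; 10 non-hydrogen atoms is the largest member's size.

What is the starting molecule? It is an open chain of three carbons, C1, C5 and C2 in that order. C1 and C5 are joined by the double bond, and each carries one hydrogen. C1 also bears an amino group. C5 bears nothing beyond its hydrogen and is linked by a single bond to C2. C2 carries one hydrogen and two amino groups, and the nitrogen of one of these is N7.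

Where does N7 end up? It moves from C2 to C5, the middle carbon of the chain, and C2 binds C1, the other end of the chain.

What is new in the product? A three-membered carbon ring closes, with C1, C5 and C2 as its corners, and each ring carbon bears one hydrogen and one amino group, with N7 now on C5.

What shape do the reacting atoms take at the saddle point? They form a ring of four atoms, C1, C2, N7 and C5 in that order.

Barriers from the minimum at the reactant end of the path, in electronic energy, in the gas phase, on geometries optimised at B3LYP-D3(BJ)/def2-SVP. Between B3LYP-D3(BJ)/def2-SVP and ωB97M-V/def2-TZVP this step's barrier moves by +3.5 kcal/mol: from 67.4 kcal/mol to 70.9 kcal/mol. Its class, 182 steps computed alike, has a median of -1.7 kcal/mol for that change, with eight of ten from -3.8 kcal/mol to +2.4 kcal/mol: this step lies over the upper end of that span. The class's median move, -1.7 kcal/mol, is smaller than the allowance, so it is the allowance that counts; what carries over to a next step computed alike is the barrier at B3LYP-D3(BJ)/def2-SVP plus the class's median, with an allowance of 4.1 kcal/mol, as an estimate of the barrier at ωB97M-V/def2-TZVP: in the class itself that held for eight of ten or more of the steps. This step's own two misses: 3.5 kcal/mol with nothing added, 5.2 kcal/mol with the median added (65.7 kcal/mol against 70.9 kcal/mol); the second is outside the allowance; for this one step adding the median widens the miss. This step belongs to the 182 steps counted.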